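What barrier and what transition state belong to the step `C/[C:1](N)=[C:7](/C)[CH2:4][OH:3]>>C[C@:1](N)([OH:3])[C:7](C)=[CH2:4]`? The forecaster could see the two structures, the bonds that change, the level and the medium; it could see no number from the calculation. In the reactant O3 sits on C4, and C1, which bears the amino group and a methyl group, is double-bonded to C7, which bears the second methyl group. In the product O3 is bonded to C1, and C4 is a methylene end double-bonded to C7. So C1-O3 forms, C4-O3 breaks, C1-C7 drops to a single bond and C4-C7 rises to a double bond.

The forecaster pictured a shift of the hydroxyl group across the allylic frame. It reasoned that a purely covalent shift of this kind would be electronically disfavoured. It pictured a bridging oxygen with ion-pair character, hydroxide-like above an allyl-cation-like carbon unit. The forecaster reasoned that the amino group and the methyl groups would help carry positive charge and lower the barrier. It argued that charge separation should find no support from a solvent. The forecaster judged these two effects against each other to arrive at its barrier. It reasoned that the carbinolamine with its isolated alkene should lie above the conjugated enamine with its free alcohol. It concluded that the transition state should be late. It expected C1-O3 to be a little shorter than C4-O3, with both stretched beyond a normal carbon-oxygen single bond.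

For the energies, barriers are counted from the minimum at the reactant end of the path; unless something else is named they are given in electronic energy, in the gas phase, at B3LYP-D3(BJ)/def2-SVP. The step as a whole comes to a reaction energy of -1.1 kcal/mol in electronic energy between the minima at the two ends of the path at B3LYP-D3(BJ)/def2-SVP in the gas phase. The forecast that the carbinolamine would lie above the enamine does not hold for these minima at this level. The climb to the saddle point comes out as a 56.2 kcal/mol barrier in electronic energy above the minimum at the reactant end of the path at B3LYP-D3(BJ)/def2-SVP in the gas phase. The blind forecast of 42.0 kcal/mol for the barrier in electronic energy above the minimum at the reactant end of the path at B3LYP-D3(BJ)/def2-SVP in the gas phase lies 14.2 kcal/mol under the calculated value.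

The new carbon-oxygen bond comes next: the path ends with a C1-O3 distance of 1.44 Å at the product end of the path, and the optimised saddle point has a C1-O3 distance of 2.41 Å at the transition state. The forecast of 1.98 Å for C1-O3 is 0.43 Å shorter than the calculated value. The other carbon-oxygen bond starts from a C4-O3 distance of 1.43 Å at the reactant end of the path and stands at a C4-O3 distance of 2.31 Å at the transition state. The forecast of 2.18 Å for C4-O3 is 0.13 Å shorter than the calculated value and counts as a hit. The expectation that C1-O3 would be a little shorter than C4-O3 does not hold: C1-O3 is the longer of the two at the saddle point.

For the bonding at the saddle point, the bond orders are of Wiberg's kind, in the IAO basis and the charges are IAO charges. The two carbon-oxygen bonds carry a bond order of 0.23 for C1-O3 at the transition state and a bond order of 0.30 for C4-O3. The carbon frame carries a bond order of 1.24 for C1-C7 and a bond order of 1.59 for C4-C7. On O3 the calculation sets a charge of -0.54 e on O3 at the reactant end of the path beside a charge of -0.83 e on O3 at the transition state. C1 has a charge of 0.12 e on C1 at the reactant end of the path beside a charge of 0.26 e on C1 at the transition state, and C4 has a charge of -0.02 e on C4 at the reactant end of the path beside a charge of -0.16 e on C4 at the transition state.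

How far have the bonds come? C1-O3 stands at 24% of its change in bond order, and C4-O3 stands at 69% of its change in bond order. The two forming and breaking bonds have made 47% of their change in bond order on average, with a synchronicity of 0.52 at the transition state. The path runs in one stage, and along the path C4-O3 changes before C1-O3. As to the position of the saddle point on that path, the blind forecast that the transition state would be late does not hold: the saddle point is central.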